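A: The forecaster could see the structures and the bonds that change, and it saw no number of the calculation. The step as drawn is `c1c(c2C(N(C(=O)c2cc1)c1[c:7](F)[cH:4][c:9](cc1)NC(=O)c1occc1C)=O)F.[C:1](F)(F)F>>N1(C2[C:7](F)[C@H:4]([C:9](NC(c3c(cco3)C)=O)=CC=2)[C:1](F)(F)F)C(=O)c2c(C1=O)c(F)ccc2`.

B: What kind of step is that?

A: The step is an attack of a small carbon radical at a ring carbon of a six-membered aromatic ring.

B: Which atoms should I watch?

A: C1 is the carbon of the trifluoromethyl radical. C4 carries a hydrogen and stands between C7, which bears fluorine, and C9, which bears the amide nitrogen. In the product C4-C1 is a new bond, and the drawing shows C7-C4 and C9-C4 as single bonds, with the unpaired electron on C7.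

B: What did the forecaster make of the barrier?

A: The forecaster reasoned that the electrophilic radical would suit a position ortho to the donating amide nitrogen. It thought the ring fluorine and the imide group would lower the ring's electron density somewhat. The forecaster judged that this polar match would keep the electronic barrier low. The forecaster argued that the entropy lost in bringing two molecules together would dominate the free energy barrier.

B: And what shape did it give the transition state?

A: The forecaster reasoned that the strong new carbon-carbon bond and the spread of the unpaired electron would largely offset what the ring gives up. It concluded that the transition state should be early. The forming bond should then be long there, well above its final length.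

B: On what footing do the numbers stand?

A: Gas-phase free energy (298 K, 1 atm, low modes after Grimme) is meant, measured from the separated molecules. Geometries and energies are those of OrbMol v2, which is a neural network potential.

B: How do the two sides compare?

A: The calculation finds a reaction energy that comes to -9.6 kcal/mol between the isolated, relaxed molecules of both sides.

B: And what is the barrier?

A: The step carries a 14.0 kcal/mol barrier. The blind forecast of 11.0 kcal/mol for the barrier proved 3.0 kcal/mol too low. The path was followed from one starting conformer.

B: Now the geometry. What do the two ring bonds at C4 look like in the three structures?

A: The optimised structures have C7-C4 at 1.37 Å at the reactant end of the path and C9-C4 at 1.40 Å at the reactant end of the path. Next come C7-C4 at 1.40 Å at the transition state and C9-C4 at 1.42 Å at the transition state. Then come C7-C4 at 1.49 Å at the product end and C9-C4 at 1.51 Å at the path's product end.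

B: And the new bond itself?

A: The computed geometries give C4-C1 measuring 1.54 Å at the path's end, alongside C4-C1 at 2.22 Å in the transition state. The guess of 2.31 Å for C4-C1 lay 0.09 Å too long. The potential was built to copy ωB97M-V with def2-TZVPD. A shift fitted to DFT on steps of this kind raised the energy of the separated reactants by four tenths of a kcal/mol.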